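The bonds to be made and broken are named here by the atom labels of the drawn reaction, `C[CH2:6][CH:3](N)/[CH:7]=[CH:5]\[CH3:1]>>N/[CH:3]=[CH:7]/[CH:5]=[CH2:1].C[CH3:6]`. Its class: steps of two public data sets, computed anew, in which bonds between the same elements form, break and change their order in the same pattern.

The one bond to be made is C6-H1; the two to be broken are C1-H1 and C3-C6. The reactant, `[CH3:1]/[CH:5]=[CH:7]\[CH:3](N)[CH2:6]C`, is an open chain of six carbons that carries a primary amino group. C3 bears that amino group, one hydrogen, an ethyl group and the alkene carbon C7. C6 is the methylene carbon of the ethyl group, so C3-C6 is the bond that joins the ethyl group to the rest of the chain. C7 and C5 share the double bond of the reactant, which is drawn with C3 and C1 on the same side. Each of these two alkene carbons bears one hydrogen. C1 is the carbon of the methyl group on C5, and H1 is one of its three hydrogens.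

In the step, H1 passes from C1 to C6: C1-H1 breaks, C6-H1 forms, and C3-C6 breaks. Along the chain, C1-C5 rises to a double bond, C7-C5 drops to a single bond, and C3-C7 rises to a double bond. At the saddle point the reacting atoms C1, C5, C7, C3, C6 and H1 form a ring of six atoms. The nitrogen is not among them; as drawn, it stays on C3.

In ethane, `C[CH3:6]`, C6 now bears the former H1 in place of C3. The other product is the diene `[CH2:1]=[CH:5]/[CH:7]=[CH:3]/N`, in which C3 bears the amino group and C1 is a methylene end, with the amino group and C5 drawn on opposite sides of C3-C7.

Counted from the minimum at the reactant end of the path: electronic energies, gas phase, geometries from B3LYP-D3(BJ)/def2-SVP throughout. Between B3LYP/def2-SVP and B3LYP-D3(BJ)/def2-SVP this step's barrier moves by -1.7 kcal/mol: from 62.3 kcal/mol to 60.6 kcal/mol. Among the 30 steps of its class computed alike the median move is -1.1 kcal/mol; between -1.5 kcal/mol and -0.6 kcal/mol lie eight of ten: this step lies under the lower end of that span. What to allow for on a next step of this class computed alike: 0.5 kcal/mol around the barrier at B3LYP/def2-SVP with the class's median added, as in eight of ten or more of these steps. For this step the sum is 61.2 kcal/mol and the barrier at B3LYP-D3(BJ)/def2-SVP 60.6 kcal/mol: 0.6 kcal/mol apart, outside the allowance; with nothing added the two barriers lie 1.7 kcal/mol apart; this step is one of the 30 steps counted. This step's barrier is better taken from ωB97M-V/def2-TZVP, which on the same geometries gives 70.8 kcal/mol.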